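On the left of `CC[B:1](CC)[C@H:5]1[CH:9]=[CH:7][C:8](CC#N)=[CH:4]1>>CC[B:1](CC)[C@@H:9]1[CH:5]=[CH:4][C:8](CC#N)=[CH:7]1`, a boron, B1, carrying two ethyl groups, sits on C5, a ring carbon that also holds one hydrogen. The ring is a five-membered carbon ring. C5 has C9 and C4 as its ring neighbours; C9 is double-bonded to C7, and C4 is double-bonded to C8. C8 carries a methylene group, and that methylene carries a cyano group. On the right, B1 sits on C9, with C5 double-bonded to C4 and C7 double-bonded to C8. Reading the drawing as a bookkeeping job, B1-C9 forms and B1-C5 breaks. C5-C4 rises to a double bond, C7-C8 rises to a double bond, C9-C7 drops to a single bond and C8-C4 drops to a single bond.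

As drawn, from left to right, this step is a [1,5]-sigmatropic shift of a boryl group around a cyclopentadiene ring. The two sides of this step are mirror images of one molecule, which a drawing without stereo marks does not show: the step is degenerate.

Two plain questions come to mind. How high is the barrier of this step? And how far does that figure differ from one level to another? A barrier in a paper is always a barrier at some level, and that is the first thing I look for when I read one. The saddle point and the minima on both sides were optimised at B3LYP-D3(BJ)/def2-SVP in gas phase, and every other level here is a single point on those structures. For the figures that come next, the level is B3LYP-D3(BJ)/def2-SVP in the gas phase, the energies are given in electronic energy and a barrier is counted from the reactant at its lowest located minimum, unless something else is named.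

I start with the differences. As a first switch, going from B3LYP-D3(BJ)/def2-SVP to B3LYP/6-31G(d)//B3LYP-D3(BJ)/def2-SVP, in electronic energy in the gas phase, moves the barrier, counted from the reactant at its lowest located minimum, by 0.9 kcal/mol: the two values count as about the same. For the second switch, going from B3LYP-D3(BJ)/def2-SVP to M06-2X/6-311+G(d,p)//B3LYP-D3(BJ)/def2-SVP, in electronic energy in the gas phase, lowers the barrier, counted from the reactant at its lowest located minimum, by 1.1 kcal/mol. The third switch keeps that functional and changes the basis set: going from B3LYP-D3(BJ)/def2-SVP to M06-2X/6-31G(d)//B3LYP-D3(BJ)/def2-SVP, in electronic energy in the gas phase, lowers the barrier, counted from the reactant at its lowest located minimum, by 2.0 kcal/mol. The fourth keeps the functional again, with yet another basis set: going from B3LYP-D3(BJ)/def2-SVP to M06-2X/def2-TZVP//B3LYP-D3(BJ)/def2-SVP, in electronic energy in the gas phase, lowers the barrier, counted from the reactant at its lowest located minimum, by 1.2 kcal/mol. The last switch moves to a different functional: going from B3LYP-D3(BJ)/def2-SVP to ωB97X-D/def2-SVP//B3LYP-D3(BJ)/def2-SVP, in electronic energy in the gas phase, moves the barrier, counted from the reactant at its lowest located minimum, by 0.6 kcal/mol: the two values count as about the same.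

Now for the heights themselves, in that same order, with the starting level at the front. With the saddle point and the minima on both sides kept as optimised at B3LYP-D3(BJ)/def2-SVP, the barrier in electronic energy above the reactant at its lowest located minimum in the gas phase comes to 4.7 kcal/mol at B3LYP-D3(BJ)/def2-SVP, 5.6 kcal/mol at B3LYP/6-31G(d), 3.6 kcal/mol at M06-2X/6-311+G(d,p), 2.7 kcal/mol at M06-2X/6-31G(d), 3.5 kcal/mol at M06-2X/def2-TZVP and 4.1 kcal/mol at ωB97X-D/def2-SVP.

What about the two ends of the step? The calculation arrives at a reaction energy that comes to 0.0 kcal/mol in electronic energy between the reactant and the product, each at its lowest located minimum at B3LYP-D3(BJ)/def2-SVP in the gas phase. Beside that figure stands a reaction energy that comes to 0.0 kcal/mol in electronic energy between the reactant and the product, each at its lowest located minimum at M06-2X/def2-TZVP//B3LYP-D3(BJ)/def2-SVP in the gas phase.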